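Groups at the reacting atoms, straight off the drawing: `[H]/N=[C:9](\[NH:3][C:6](=O)C(=O)O)[CH2:7]N>>N[CH2:7][C:6](=O)C(=O)O.N=[C:9]=[NH:3]`. C9 carries a doubly bonded imine nitrogen, and its other two neighbours are N3 and the methylene carbon C7. C7 bears a primary amino group. N3 has one hydrogen and links C9 to C6. N3 is the nitrogen of an amide, and C6 is that amide's carbonyl carbon. The remaining neighbour of C6 is the carbon of a carboxylic acid group, so two carbonyl groups stand side by side at this end of the molecule. What changes in this step is this: a carbon-carbon bond forms, a carbon-carbon bond breaks, a carbon-nitrogen bond breaks and a carbon-nitrogen single bond becomes a double bond; the class of this step holds steps that start from one molecule, taken from two public data sets and computed anew, that share one pattern of such changes with it. In the steps of one class the same bonds change and the same ones share an atom; the members have at most 10 non-hydrogen atoms.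

The reactant is one open-chain molecule, and the step splits it into two molecules. Its reacting atoms are C6, C7, C9 and N3. Four bonds change in the same step: C7-C6 forms, C7-C9 breaks, N3-C6 breaks and N3-C9 rises to a double bond. At the saddle point these atoms form a ring of four atoms. One product, `N[CH2:7][C:6](=O)C(=O)O`, is a keto acid with a chain of three carbons: C6 is now a ketone carbon, bonded to C7 through the new bond, and C7 is the carbon with the amino group. The other product, `N=[C:9]=[NH:3]`, is the parent carbodiimide: C9 now bears only its two nitrogens, each through a double bond, and N3 has lost its link to the acyl carbon.

Gas phase, electronic energies, barriers from the minimum at the reactant end of the path; the geometries come from B3LYP-D3(BJ)/def2-SVP. 81.6 kcal/mol at B3LYP-D3(BJ)/def2-SVP, 88.6 kcal/mol at ωB97M-V/def2-TZVP: this step's barrier moves by +7.0 kcal/mol between the two. The class's own record, 162 steps computed alike: a median move of +2.0 kcal/mol, eight of ten from -2.4 kcal/mol to +4.5 kcal/mol: this step lies over the upper end of that span. Here the allowance outweighs the class's median move, +2.0 kcal/mol; for a next step computed alike expect the barrier at ωB97M-V/def2-TZVP within 4.4 kcal/mol of its barrier at B3LYP-D3(BJ)/def2-SVP plus the class's median: in the class itself that held for eight of ten or more of the steps. Taken as it is, this step's barrier at B3LYP-D3(BJ)/def2-SVP misses the one at ωB97M-V/def2-TZVP by 7.0 kcal/mol; with the median added the sum reads 83.6 kcal/mol and misses by 5.0 kcal/mol: outside the allowance. This step belongs to the 162 steps counted.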